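Which way round does this pair of molecules join, and how high is the barrier each way?

Begin with the drawings, before any number. In `C[C:1]#[N+:8][O-:4]` a methyl group sits on C1, C1 is triple-bonded to N8, and N8 carries a positive formal charge. O4, at the far end, carries a negative formal charge and no group at all. In `CC[C:3]#[C:2]C` the triple bond joins C2 and C3. C2 bears a methyl group and C3 bears an ethyl group. The reacting ends of the first molecule are C1 and O4, and those of the second are C2 and C3, so there are two ways to match them.

On path 2, drawn as `C[C:1]#[N+:8][O-:4].CC[C:3]#[C:2]C>>CC[c:3]1[c:1](C)[n:8][o:4][c:2]1C`, C1-C3 and O4-C2 form. On path 1, drawn as `C[C:1]#[N+:8][O-:4].CC[C:3]#[C:2]C>>CC[c:3]1[o:4][n:8][c:1](C)[c:2]1C`, C1-C2 and O4-C3 form. Two bonds form on each path, and each product is a ring of five atoms in which N8 and O4 stay bonded. Look at what ends up beside what. In `CC[c:3]1[c:1](C)[n:8][o:4][c:2]1C` the ethyl-bearing C3 is bonded to C1, which has the methyl group, and the methyl-bearing C2 is bonded to O4. In `CC[c:3]1[o:4][n:8][c:1](C)[c:2]1C` the ethyl-bearing C3 is bonded to O4, and the methyl-bearing C2 is bonded to C1.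

One would expect the two ends of this alkyne to be electronically almost indistinguishable. The forecaster reasoned that setting the ethyl group beside the methyl group of C1 on path 2 should bring only a small penalty. The forecaster thought that the ethyl group's added bulk would stand one bond away from the forming bond. The forecaster judged that the two barriers would be about the same.

Unless something else is named, barriers are counted from the separated molecules and given in electronic energy, in the gas phase, at ωB97M-V/def2-TZVP//B3LYP-D3(BJ)/def2-SVP. On the height of the two barriers, the blind forecast that the two barriers would come out about the same holds: the barrier in electronic energy above the separated molecules at ωB97M-V/def2-TZVP//B3LYP-D3(BJ)/def2-SVP in the gas phase on path 2, 17.1 kcal/mol, and that on path 1, 17.5 kcal/mol, are about the same. Set side by side, the barrier in electronic energy above the separated molecules at ωB97M-V/def2-TZVP//B3LYP-D3(BJ)/def2-SVP in the gas phase of path 1 and that of path 2 lie 0.4 kcal/mol apart, which counts as about the same. On that gap, path 2 and path 1 lie too close to name a winner.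

Now we can look inside the two transition states, where the reacting atoms form a ring of five atoms. The bond orders are of Wiberg's kind, in the IAO basis, at B3LYP-D3(BJ)/def2-SVP. C1-C3 has covered 22% of the way to its product bond order at the transition state of path 2, and O4-C2 has covered 16% of the way to its product bond order. Turning to the other fork, C1-C2 has covered 21% of the way to its product bond order at the transition state of path 1, and O4-C3 has covered 17% of the way to its product bond order. C1-C2 and O4-C3 are about equally far along at the transition state of path 1. As for their place along each path, the transition state is early in both paths. The two paths are about the same in the mean share of their change in bond order that the two forming bonds have made and the synchronicity, all at the transition state.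

That leaves the far end of each path, the two products, and here the reaction energy in electronic energy between the separate, relaxed molecules of the two sides at ωB97M-V/def2-TZVP//B3LYP-D3(BJ)/def2-SVP in the gas phase on path 2, -82.9 kcal/mol, and that on path 1, -82.8 kcal/mol, are about the same. There is also a second pair of barriers to set beside the first: the barrier in electronic energy above the separated molecules at B3LYP-D3(BJ)/def2-SVP in the gas phase on path 2, 13.1 kcal/mol, and that on path 1, 13.5 kcal/mol, are about the same.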